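Let us begin with what the forecaster had in front of it and what it lacked. It had the two drawn structures, the list of bonds that change, the method and the medium. It had no energy, no distance and no bond order from the calculation. We put the same thing on the board: `Clc1ccccc1/[CH:6]=[CH:2]/[CH2:1][O:7][CH:4]=[CH2:5]>>Clc1ccccc1[C@H:6]([CH2:5][CH:4]=[O:7])[CH:2]=[CH2:1]`.

We read the drawing before anything else. The starting ether `[CH2:5]=[CH:4][O:7][CH2:1]/[CH:2]=[CH:6]/c1ccccc1Cl` has an oxygen, O7, between two carbon fragments. On one side O7 is bonded to C4, which is doubly bonded to the methylene end C5. On the other side O7 is bonded to the methylene carbon C1, then comes C2, and C2 is doubly bonded to C6, the carbon that bears the chlorophenyl ring. In the aldehyde `[CH2:1]=[CH:2][C@@H:6]([CH2:5][CH:4]=[O:7])c1ccccc1Cl` the connections have moved round. C5-C6 forms. O7-C1 breaks. C4-O7 rises to a double bond, and C1-C2 rises to a double bond. C5-C4 drops to a single bond, and C2-C6 drops to a single bond. The six atoms C1, C2, C6, C5, C4 and O7 make up a chair-shaped ring of reacting atoms at the saddle point.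

Now the forecast. The forecaster pictured the breaking of the carbon-oxygen bond as running further than the making of the carbon-carbon bond. It reasoned that the allyl fragment would then carry delocalised radical-like character. The forecaster argued that the aryl group at the allyl terminus should stabilise that character, so that the barrier should come out somewhat under that of the unsubstituted parent. The forecaster thought the ortho chlorine too remote from the reacting ring to count for much. For the new carbon-carbon bond it expected a long distance, because attachment to a benzylic and more substituted carbon would be resisted and because the aryl group should stabilise a partly unbonded terminus. The carbon-oxygen bond should be clearly stretched, in the forecaster's view. The forecaster judged both bonds to lie roughly midway between their reactant and product values, and it concluded that the transition state would be central.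

We turn to the optimised geometry and take the new bond to begin with. The saddle point has C5-C6 measuring 2.39 Å at the transition state, and for scale we note C5-C6 measuring 1.55 Å at the product end of the path. On this distance, the blind forecast of 2.32 Å for C5-C6 at the transition state is 0.07 Å shorter than the calculated value and counts as a hit.

Next we look at the ether bond. It starts as O7-C1 measuring 1.42 Å at the reactant end of the path, and the calculation finds O7-C1 measuring 1.99 Å at the transition state. The forecast of 1.92 Å for O7-C1 is 0.07 Å shorter than the calculated value and counts as a hit.

Distances are one way of asking how far each bond has come; bond orders are another. A word on definitions is needed here: charges are IAO charges and bond orders are Wiberg bond orders in the IAO basis, at B3LYP-D3(BJ)/def2-SVP. In the computed structure we find C5-C6 with a bond order of 0.29 at the transition state and O7-C1 with a bond order of 0.38. Set against their end points, C5-C6 stands at 30% of its change in bond order, and O7-C1 stands at 60% of its change in bond order. The four bonds round the rest of the ring are worth writing next to each other on the board: C4-O7 with a bond order of 1.42, C1-C2 with a bond order of 1.44 and C5-C4 with a bond order of 1.50. The remaining one is C2-C6 with a bond order of 1.45. For the pair that forms and breaks, the two forming and breaking bonds have made 45% of their change in bond order on average. As for where the saddle point lies along the way, the blind forecast that the transition state would be central holds: this is a central transition state.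

What remains is the height of the climb, and for that we fix our convention: the level is ωB97M-V/def2-TZVP//B3LYP-D3(BJ)/def2-SVP in the gas phase and the energies are given in electronic energy, unless something else is named; a barrier is counted from the reactant at its lowest located minimum. The overall change from ether to aldehyde comes out as a -15.0 kcal/mol reaction energy in electronic energy between the separate, relaxed molecules of the two sides at ωB97M-V/def2-TZVP//B3LYP-D3(BJ)/def2-SVP in the gas phase. The chair saddle point stands at a 32.8 kcal/mol barrier in electronic energy above the reactant at its lowest located minimum at ωB97M-V/def2-TZVP//B3LYP-D3(BJ)/def2-SVP in the gas phase. Against that number, the blind forecast of 27.0 kcal/mol for the barrier in electronic energy above the reactant at its lowest located minimum at ωB97M-V/def2-TZVP//B3LYP-D3(BJ)/def2-SVP in the gas phase lies 5.8 kcal/mol under the calculated value.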